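Question: how high is the barrier of the cycloaddition `CC(=O)[CH:9]=[N+:8]=[N-:3].COC[CH:1]=[CH2:2]>>COC[C@H:1]1[N:3]=[N:8][C@@H:9](C(C)=O)[CH2:2]1` at each of the levels applied to it, and by how much does each differ from the level of the geometry?

At the saddle point the reacting atoms C9, N8, N3, C1 and C2 form a ring of five atoms, with the acetyl carbonyl group s-trans to the C9-N8 bond. The diazo compound `CC(=O)[CH:9]=[N+:8]=[N-:3]` brings three of them: the carbon C9, which carries the acetyl group, the central nitrogen N8 with its formal positive charge, and the terminal nitrogen N3 with its formal negative charge. The alkene `COC[CH:1]=[CH2:2]` brings the other two: C1, which bears the methoxymethyl group, and the methylene end C2. Two bonds form: C9-C2 is a new bond between carbons, and N3-C1 is a new bond from nitrogen to carbon. As drawn, C9-N8 drops to a single bond and C2-C1 drops to a single bond. The formal charges are gone in the product `COC[C@H:1]1[N:3]=[N:8][C@@H:9](C(C)=O)[CH2:2]1`, where N3 and N8 are joined by a double bond.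

The structures give the connectivity and leave the energies open. How high does the saddle point lie above the two separate molecules? What does each other level give on the same set of optimised structures? The convention comes before any value: the level is B3LYP-D3(BJ)/def2-SVP in the gas phase and the energies are given in electronic energy, unless something else is named; a barrier is counted from the separated molecules.

For the climb itself, on the geometries optimised at B3LYP-D3(BJ)/def2-SVP, the saddle point's and those of the minima on both sides, the barrier in electronic energy above the separated molecules in the gas phase comes to 11.1 kcal/mol at B3LYP-D3(BJ)/def2-SVP, 15.2 kcal/mol at B3LYP-D3(BJ)/def2-TZVP, 10.5 kcal/mol at PBE0-D3(BJ)/def2-SVP, 14.0 kcal/mol at PBE0-D3(BJ)/def2-TZVP and 14.0 kcal/mol at ωB97X-D/def2-SVP.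

The reaction energy is a separate matter. At the geometry's own level the step has a -30.0 kcal/mol reaction energy in electronic energy between the separate, relaxed molecules of the two sides at B3LYP-D3(BJ)/def2-SVP in the gas phase. The first single point yields a -24.1 kcal/mol reaction energy in electronic energy between the separate, relaxed molecules of the two sides at B3LYP-D3(BJ)/def2-TZVP//B3LYP-D3(BJ)/def2-SVP in the gas phase. Next stands a -38.0 kcal/mol reaction energy in electronic energy between the separate, relaxed molecules of the two sides at PBE0-D3(BJ)/def2-SVP//B3LYP-D3(BJ)/def2-SVP in the gas phase. Then comes a -33.7 kcal/mol reaction energy in electronic energy between the separate, relaxed molecules of the two sides at PBE0-D3(BJ)/def2-TZVP//B3LYP-D3(BJ)/def2-SVP in the gas phase. The remaining level has a -37.9 kcal/mol reaction energy in electronic energy between the separate, relaxed molecules of the two sides at ωB97X-D/def2-SVP//B3LYP-D3(BJ)/def2-SVP in the gas phase.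

Now the differences in the barrier, in the same order of levels. Set against B3LYP-D3(BJ)/def2-SVP, B3LYP-D3(BJ)/def2-TZVP//B3LYP-D3(BJ)/def2-SVP raises the barrier, counted from the separated molecules, by 4.1 kcal/mol, both in electronic energy in the gas phase. Set against B3LYP-D3(BJ)/def2-SVP, PBE0-D3(BJ)/def2-SVP//B3LYP-D3(BJ)/def2-SVP moves the barrier, counted from the separated molecules, by 0.6 kcal/mol, which counts as about the same, both in electronic energy in the gas phase. Set against B3LYP-D3(BJ)/def2-SVP, PBE0-D3(BJ)/def2-TZVP//B3LYP-D3(BJ)/def2-SVP raises the barrier, counted from the separated molecules, by 2.9 kcal/mol, both in electronic energy in the gas phase. Set against B3LYP-D3(BJ)/def2-SVP, ωB97X-D/def2-SVP//B3LYP-D3(BJ)/def2-SVP raises the barrier, counted from the separated molecules, by 2.9 kcal/mol, both in electronic energy in the gas phase.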